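In `O([C@H]1[C@H]2[C@@](CCC[C@]2(C)[C@H](CC[C:5](=[CH2:6])C=O)C(C1)=C)(C(O)=O)C)C(=O)c1ccccc1.F[C:4](F)F>>C([C:5](C=O)[CH2:6][C:4](F)(F)F)C[C@H]1[C@]2(C)[C@H]([C@@](C(=O)O)(C)CCC2)[C@H](OC(=O)c2ccccc2)CC1=C`, C5 bears an aldehyde group and a chain of two methylene carbons that runs to the fused ring system, C6 carries two hydrogens and nothing else, and C4 carries three fluorine atoms. The rings hold a benzoate ester, a carboxylic acid group and a second methylene end, and none of these atoms is labelled.

The drawing shows an addition of a carbon radical at the unsubstituted end of an alkene that bears a carbonyl group.

What has to change? One bond forms, C6-C4, and no bond breaks as drawn. C6-C5 falls to a single bond, and in the product C5 is the radical carbon, with the aldehyde group on it. Three things remain open. How far apart are C6 and C4 at the saddle? How much has C6-C5 changed there? And what does the step cost?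

The transition state shows C6-C4 of length 2.50 Å at the saddle point, and the product has C6-C4 at 1.52 Å at the path's product end. For the other bond, the three structures give C6-C5 measuring 1.33 Å at the reactant end, C6-C5 at 1.34 Å at the saddle point and C6-C5 at 1.49 Å at the product end of the path.

Now the energies, where a careful reader asks what they rest on. Here, energies are gas-phase free energy (low modes treated after Grimme, at 298 K and 1 atm), measured from the partners' complex. Both geometries and energies come from OrbMol v2 (a neural network potential).

How high is the climb? The calculation shows a barrier of 2.3 kcal/mol. And where does the step end? The whole step carries a -39.8 kcal/mol reaction energy from one end of the path to the other. The start is one located arrangement of the partners, in one conformer, which need not be the lowest. The potential approximates ωB97M-V/def2-TZVPD.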